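`n1oc([nH]c1-c1cn(C2CC[N:4](CC2)CC)nn1)=O.[CH2:2]([Br:8])C=C`

A: N4 carries an ethyl group and two ring carbons, while C2 carries Br8 and a vinyl group: `n1oc([nH]c1-c1cn(C2CC[N:4](CC2)CC)nn1)=O.[CH2:2]([Br:8])C=C>>C=C[CH2:2][N@+:4]1(CC)CC[C@H](n2cc(-c3noc(=O)[nH]3)nn2)CC1.[Br-:8]`. The saturated ring of the substrate has six atoms, five carbons and one nitrogen. The ring carbon opposite the nitrogen bears a triazole, and that triazole bears an oxadiazolone.

B: Which bonds have to change?

A: N4-C2 forms and C2-Br8 breaks. Both reactants are drawn neutral. In the product N4 has four bonds to carbon and a formal positive charge, and Br8 is a bromide anion. In kind, the step is a halide displacement at carbon by a tertiary amine.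

B: What would one expect from the structures alone?

A: The forecaster reasoned that the separation of charge is the main cost of the step. It reasoned that a trialkyl amine like N4 is a fairly strong nucleophile. It expected the vinyl group next to C2 to lower the barrier. The ethyl group and the ring carbons were thought to offset part of these gains. The forecaster judged that the triazole would reduce the basicity of N4 only slightly. It expected N4-C2 to be fairly advanced at the transition state, with C2-Br8 stretched past its normal length. The forecaster reasoned that C2-Br8 must stretch far before the charges are adequately stabilised.

B: How long are those two bonds in the calculation?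

A: The allyl bromide shows a C2-Br8 separation of 1.96 Å at the path's start. The saddle point shows lengths of 2.02 Å for N4-C2 and 2.57 Å for C2-Br8 at the saddle, with an angle N4-C2-Br8 of 166° at the saddle. The blind forecast of 2.08 Å for N4-C2 at the transition state came out 0.06 Å too long. On the breaking bond, the forecast of 2.47 Å for C2-Br8 turned out 0.10 Å too short.

B: And their bond orders?

A: For these numbers, GFN2-xTB gave the Wiberg bond orders and the charges. The saddle point has a bond order of 0.35 for N4-C2 at the saddle and a bond order of 0.44 for C2-Br8.

B: What does the new bond look like in the product?

A: The product has N4-C2 measuring 1.52 Å at the product end.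

B: Which partner gives up electrons at the transition state?

A: The substrate has given up charge at the saddle point, and the allyl bromide has taken up charge at the transition state.

B: How high does the barrier lie?

A: OrbMol v2 (a neural network potential) supplied the energies and structures. Numbers mean gas-phase electronic energy, measured from the complex of both partners, where nothing else is named. The computation gives a barrier of 30.5 kcal/mol. The blind forecast of 16.0 kcal/mol for the barrier lay 14.5 kcal/mol too low. The barrier is that of one starting conformer. The potential was built to copy ωB97M-V in def2-TZVPD.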